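Start with what hangs on the reacting atoms in `C=CC[N+:8](=[CH2:6])[O-:4].C[C:3]#[C:9]Br>>C=CC[N:8]1[CH2:6][C:9](Br)=[C:3](C)[O:4]1`. In the nitrone, N8 carries an allyl group, is double-bonded to C6 and single-bonded to O4. C6 is a bare methylene end with two hydrogens and no other group. N8 bears the formal positive charge, O4 the formal negative one. The alkyne has two different ends: C3 carries a methyl group, C9 a bromine atom.

As drawn, from left to right, this step is a 1,3-dipolar cycloaddition of a nitrone to an alkyne.

With two different alkyne ends, the thing to read off is which way round the partners meet. As drawn, the methylene carbon C6 bonds to C9, the carbon with the bromine, and O4 bonds to C3, the carbon with the methyl group. So two bonds form, C6-C9 and O4-C3, each joining one molecule to the other. At the saddle point, the reacting atoms C6, N8, O4, C3 and C9 form a ring of five atoms. C6-N8 drops to a single bond. C9-C3 drops to a double bond.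

The product `C=CC[N:8]1[CH2:6][C:9](Br)=[C:3](C)[O:4]1` is a neutral five-membered ring, with the formal charges of the nitrone gone. Its one ring double bond joins the carbon bearing bromine to the carbon bearing methyl, and its ring methylene sits between nitrogen and that bromine-bearing carbon. The allyl group stays on N8, and its terminal double bond is the same on both sides of the arrow.

Barriers from the separated molecules, in electronic energy, in the gas phase, on geometries optimised at B3LYP-D3(BJ)/def2-SVP.

The barrier of this step: 7.0 kcal/mol at B3LYP-D3(BJ)/def2-SVP; 10.8 kcal/mol at B3LYP-D3(BJ)/def2-TZVP; the move, +3.8 kcal/mol.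

In its class, 194 steps computed alike, the same change comes to +4.6 kcal/mol in the median and to between +3.8 kcal/mol and +5.4 kcal/mol in eight of ten: this step lies at the lower edge of that span.

For a next step of this class computed alike: add the class's median to the barrier at B3LYP-D3(BJ)/def2-SVP and allow for 0.8 kcal/mol: so near the sum came to the barrier at B3LYP-D3(BJ)/def2-TZVP in eight of ten or more of these steps.

Held against this step: the sum, 11.6 kcal/mol, lies 0.8 kcal/mol from the barrier at B3LYP-D3(BJ)/def2-TZVP, 10.8 kcal/mol: inside the allowance.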